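In `CC[C:8](C)=[C:5]=O.O=[C:7]=[CH:4]Br>>CC[C@:8]1(C)[C:5](=O)[C@@H:4](Br)[C:7]1=O`, the bonds to be made are C8-C7 and C5-C4. Of the bonds already present, C8-C5 drops to a single bond and C4-C7 drops to a single bond. The step drawn here, read from left to right, is a [2+2] cycloaddition of two ketenes to a cyclobutane-1,3-dione. The molecule on the left, ethyl(methyl)ketene, `CC[C:8](C)=[C:5]=O`, has C8 bearing an ethyl group and a methyl group and double-bonded to C5, which in turn carries a doubly bonded oxygen. Its partner, bromoketene, `O=[C:7]=[CH:4]Br`, has C4 bearing a bromine atom and one hydrogen and double-bonded to C7, which carries the second doubly bonded oxygen. On the right stands one molecule, `CC[C@:8]1(C)[C:5](=O)[C@@H:4](Br)[C:7]1=O`, whose four-membered ring holds two ketone groups. C5 and C7 are its carbonyl carbons and stand opposite each other across the ring, as do C8 and C4. Each new bond joins the substituted carbon of one ketene to the carbonyl carbon of the other. C8 and C4 each have four single bonds in the product. The drawing specifies a configuration at both of these carbons. Electronic energies in the gas phase are used throughout; by reaction energy is meant the difference between the separate, relaxed molecules of the two sides; both levels are run on one set of geometries, from B3LYP-D3(BJ)/def2-SVP. At B3LYP-D3(BJ)/def2-SVP this step's reaction energy is -34.3 kcal/mol; at B3LYP-D3(BJ)/def2-TZVP it is -28.1 kcal/mol: the reaction energy shifts by +6.2 kcal/mol. For this class (52 counted steps), the median shift is +6.9 kcal/mol, with eight of ten between +6.0 kcal/mol and +8.0 kcal/mol; this step is among those counted and lies inside that span. For a further step of this class, the estimate of the reaction energy at B3LYP-D3(BJ)/def2-TZVP is the value at B3LYP-D3(BJ)/def2-SVP plus 6.9 kcal/mol, with a margin of 1.1 kcal/mol (how far the span above reaches from its median); the margin tells how well the one level can stand in for the other in this class, not how accurate either is. Applied to this step, the rule turns -34.3 kcal/mol into -27.4 kcal/mol (plus 6.9 kcal/mol); the calculation at B3LYP-D3(BJ)/def2-TZVP has -28.1 kcal/mol; 0.7 kcal/mol apart, inside the margin. On the same geometries the more reliable ωB97M-V/def2-TZVP gives this step a reaction energy of -34.4 kcal/mol.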